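`Brc1ccc([NH2+:5][BH3-:7])cc1.C[C:4](C(F)(F)F)=[O:9]`

How far apart do the two computed barriers of this step lie, and what do I allow for on a next step of its class?

Let us begin with the structures as drawn, and with what sits on the reacting atoms. On one side stands an amine borane. Its nitrogen, N5, carries a benzene ring with a bromine in the para position, two hydrogens, one of them named H5, and the boron B7. B7 carries three hydrogens, one of them named H7. The drawing puts a formal plus charge on N5 and a formal minus charge on B7. On the other side stands a ketone: its carbonyl carbon, C4, carries a methyl group and a trifluoromethyl group, and a double bond joins it to the oxygen O9. The whole reaction reads `Brc1ccc([NH2+:5][BH3-:7])cc1.C[C:4](C(F)(F)F)=[O:9]>>Brc1ccc([NH:5][BH2:7])cc1.C[C@H:4](C(F)(F)F)[OH:9]`.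

The step drawn here, read from left to right, is a transfer of two hydrogens from an amine borane to a carbonyl group.

Now follow each hydrogen in turn. H5 starts on nitrogen: H5-N5 breaks and H5-O9 forms, so this hydrogen ends on the carbonyl oxygen. H7 starts on boron: B7-H7 breaks and H7-C4 forms, so this one ends on the carbonyl carbon. That makes two bonds that form and two that break, all in the same step, and C4-O9 drops to a single bond. A single line joins N5 and B7 on both sides of the drawing.

New on the right is an alcohol: C4 now bears the former H7 and a hydroxyl group, and it is drawn as a stereocentre with one configuration. On the other product, N5 bears one hydrogen beside its ring, B7 bears two hydrogens, and both formal charges are gone.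

Gas phase, electronic energies, barriers from the complex of the two partners; the geometries come from B3LYP-D3(BJ)/def2-SVP. The two molecules first bind to a complex that lies 8.9 kcal/mol below them at B3LYP/def2-SVP; the saddle point lies above that complex and 1.0 kcal/mol below the separated molecules: hence the barriers here count from the complex. Keep basis-set superposition in mind: with a double-zeta basis, partners that sit close use each other's basis functions, so the complex and the saddle point both come out a few kcal/mol too low relative to the separated molecules. The barrier of this step: 7.9 kcal/mol at B3LYP/def2-SVP; 6.6 kcal/mol at B3LYP-D3(BJ)/def2-SVP; the move, -1.3 kcal/mol. In its class, 155 steps computed alike, the same change comes to -1.3 kcal/mol in the median and to between -2.3 kcal/mol and -0.7 kcal/mol in eight of ten: this step lies inside that span. A next step of this class computed alike: its barrier at B3LYP/def2-SVP plus the class's median, give or take 1.0 kcal/mol, is what to expect at B3LYP-D3(BJ)/def2-SVP: it held in eight of ten or more of these steps. For this step the sum is 6.6 kcal/mol and the barrier at B3LYP-D3(BJ)/def2-SVP 6.6 kcal/mol: 0.0 kcal/mol apart, within the allowance; with nothing added the two barriers lie 1.3 kcal/mol apart; this step is itself among the 155 steps counted.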